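`c1ccoc1-c1c(-c2ccco2)nc([S:6][CH2:7]C(=O)O)nn1.[O:9][N:4]1C(c2c(C1=O)cccc2)=O`

Notes on one step, for later. In the substrate, C7 carries a carboxylic acid group, the sulfur S6, H7 and a second hydrogen. The sulfur's other neighbour is a six-membered ring with three nitrogens, and that ring bears two furan rings. In the phthalimide oxyl, O9 sits on N4, and N4 stands between two carbonyl groups.

Drawn out: `c1ccoc1-c1c(-c2ccco2)nc([S:6][CH2:7]C(=O)O)nn1.[O:9][N:4]1C(c2c(C1=O)cccc2)=O>>n1nc(c(nc1[S:6][CH:7]C(O)=O)-c1ccco1)-c1occc1.[N:4]1([OH:9])C(c2c(C1=O)cccc2)=O`.

C7-H7 breaks and H7-O9 forms in the same step.

As drawn, the step is a hydrogen atom transfer to the phthalimide N-oxyl radical.

What should the structures do to this? The forecaster reasoned that the sulfur lone pair would donate into the developing radical centre and that the acid carbonyl would accept spin density. It thought the ring on sulfur would reduce that help somewhat. The forecaster judged that the bond to H7 would be a little weaker than the new bond to oxygen, and it expected a mildly exothermic step. It reasoned that polar effects should help a little, since the oxyl would be electrophilic. The forecaster assumed that soft modes would add a little in free energy and that zero-point loss would take a little away.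

For the geometry, the forecaster pictured a slightly early but nearly central transition state. It reasoned that a central structure would have the carbon side longer than the oxygen side, and that exothermicity would shift this balance toward the reactant.

Now the geometry itself. The breaking bond shows C7-H7 at 1.09 Å at the reactant end and C7-H7 at 1.34 Å at the transition state. The guess of 1.28 Å for C7-H7 ended up 0.06 Å too short. The forming bond shows H7-O9 at 1.21 Å at the saddle and H7-O9 at 0.98 Å at the path's product end. The blind guess of 1.24 Å for H7-O9 in the transition structure was 0.03 Å too long.

What about the bonds beside the transferring hydrogen? On the sulfur side the structures give a C7-S6 distance of 1.80 Å at the path's start, C7-S6 at 1.73 Å at the saddle point and C7-S6 at 1.69 Å at the path's end. On the oxyl side they give an N4-O9 length of 1.25 Å at the path's reactant end, N4-O9 at 1.32 Å in the transition state and N4-O9 at 1.37 Å at the product end of the path.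

On to energies, where the zero is the partners' complex, in gas-phase free energy (low modes after Grimme, at 298 K and 1 atm). Both energies and geometries are those of OrbMol v2 (a neural network potential). The potential was built to copy ωB97M-V with def2-TZVPD. The electronic energies were corrected by a small network trained on related steps at the potential's target DFT level.

How high is it? The calculation puts the step at an activation barrier of 22.5 kcal/mol. The blind forecast of 11.0 kcal/mol for the barrier was 11.5 kcal/mol too low. The start is one located arrangement of the partners, in one conformer, which need not be the lowest.

And where does the step come out? The two sides differ by an energy change of 7.1 kcal/mol from start to end of the path, where the products lie together as one complex. At this level the step is uphill from the partners' complex, so the guess of a mildly exothermic step did not hold. Not drawn is a hydrogen bond at the end, from the former H7 to a ring nitrogen (two bonds from S6). The thermal terms come from the potential without the correction.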